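`C=CC[N:8]=[N+:5]=[N-:9].FC(F)(F)C[C:7]#[CH:4]>>C=CC[n:8]1[n:5][n:9][cH:4][c:7]1CC(F)(F)F`

`C=CC[N:8]=[N+:5]=[N-:9].FC(F)(F)OC[C:7]#[CH:4]>>C=CC[n:8]1[n:5][n:9][cH:4][c:7]1COC(F)(F)F`

Read from left to right, both reactions drawn here are of one class: each is a 1,3-dipolar cycloaddition of an azide to an alkyne.

Single change between the two structures: the group on the methylene carbon of the alkyne. In the trifluoromethyl member that carbon bears a trifluoromethyl group, joined carbon to carbon; in the trifluoromethoxy member it bears a trifluoromethoxy group, joined through its oxygen. Everything else is the same in both. The azide is the identical molecule, allyl azide: an allyl chain on N8, then N5 in the middle with the formal plus charge, then N9 at the end with the formal minus charge. The alkyne is terminal: C4 carries the hydrogen, C7 carries the methylene carbon. In both members two bonds form, N8-C7 and N9-C4, and no bond is drawn as breaking outright. Note where the changed group stands: C7 takes a new bond, the methylene carbon next to C7 takes none, and the group hangs on that methylene. Each product is a triazole, a five-membered ring of three nitrogens and two carbons, with the allyl chain on one ring nitrogen and the methylene carrying the changed group on the neighbouring ring carbon. The other ring carbon keeps its hydrogen.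

The two barriers have the same kind of zero: the separated molecules; each structure is the one optimised in the gas phase, with the solvent model added by a single-point calculation; no lower barrier is named where the two lie within 1.0 kcal/mol; all barriers here are electronic energies from one level, B3LYP-D3(BJ)/def2-SVP.

The trifluoromethyl member's barrier stands at 12.2 kcal/mol and the trifluoromethoxy member's at 9.2 kcal/mol in the gas phase: the trifluoromethoxy member has the lower barrier, by 3.0 kcal/mol.

For the trifluoromethyl member the barrier in a conductor-like polarizable continuum model of acetonitrile is 14.0 kcal/mol, for the trifluoromethoxy member it is 11.8 kcal/mol: the two lie 2.2 kcal/mol apart, and the trifluoromethoxy member has the lower barrier.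

The barriers move by +1.8 kcal/mol for the trifluoromethyl member and by +2.6 kcal/mol for the trifluoromethoxy member between the gas phase and the conductor-like model of acetonitrile: the gap (the trifluoromethoxy member's barrier less the trifluoromethyl member's) goes from -3.0 kcal/mol to -2.2 kcal/mol and so moves by 0.8 kcal/mol.

For the 420 pairs counted in this class, which 327 reactions make up, the same change of medium moves a barrier by 2.0 kcal/mol in the median and a pair's gap by 0.3 kcal/mol, sizes without sign; eight of ten gaps move by 0.8 kcal/mol or less; of the 226 pairs whose gap is called in the gas phase, the order in the conductor-like model of acetonitrile is the same in 185, the reverse in none and too close to call in 41; this pair is one of those counted.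

Turning to a further pair of the class, what the gap is in the gas phase serves as the estimate in the conductor-like model of acetonitrile, and eight of ten stay within 0.8 kcal/mol of that; against a gap's 0.3 kcal/mol, a barrier's own median move is 2.0 kcal/mol: twice as much or more; these numbers are on the change of medium alone, not on how true the continuum model is.

This pair's gap moves by 0.8 kcal/mol, within the allowance of 0.8 kcal/mol; the pair's order holds: the trifluoromethoxy member has the lower barrier in the gas phase and in the conductor-like model of acetonitrile.

How often such an estimate holds was counted on some computed cases of the class; for further cases it may hold less often.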